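A first look at the structures takes in the step `CO[C@@:1]12[CH:5]=[CH:6][C@@H:2]([O:3][C:8]1=O)[C:10](C)=[CH:4]2>>CO[c:1]1[cH:5][cH:6][cH:2][c:10](C)[cH:4]1.O=[C:8]=[O:3]`. As drawn, from left to right, this step is a retro-Diels-Alder loss of carbon dioxide from the bicyclic adduct of a 2-pyrone and an alkyne. The reactant holds a six-membered carbocycle of C1, C5, C6, C2, C10 and C4, with two double bonds as drawn, C5-C6 and C4-C10. A lactone bridge spans this ring from C1 through the carbonyl carbon C8 and the oxygen O3 to C2. C1 bears a methoxy group, and C10 bears a methyl group. Two bonds break, C1-C8 and C2-O3, and each ends at a bridgehead. On the right stand carbon dioxide, which holds C8 and O3, and a benzene ring that keeps both substituents.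

The forecaster pictured the bridge leaving as carbon dioxide and the six ring carbons closing up to a benzene ring. It reasoned that the new ring and the release of a very stable small molecule should both favour the products. The forecaster concluded that so large a driving force should lower the barrier. It judged that the transition state should be early because the product side lay so far downhill. The forecaster then looked to C1, which bears the methoxy group and is bonded directly to C8. It reasoned that positive or radical character would develop at C1 as C1-C8 stretched. The forecaster assumed that the lone pair of the methoxy oxygen would stabilise that character. A polarized path of this kind should be the easier one, and it should lower the barrier further. C1-C8 was thought to stretch well beyond its equilibrium value at the transition state. C2-O3 should stay only modestly stretched.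

For the energies, unless something else is named, barriers are counted from the minimum at the reactant end of the path and given in electronic energy, in the gas phase, at ωB97X-D/def2-TZVP//B3LYP-D3(BJ)/def2-SVP. The climb comes out as a 16.8 kcal/mol barrier at ωB97X-D/def2-TZVP//B3LYP-D3(BJ)/def2-SVP in the gas phase, in electronic energy, above the minimum at the reactant end of the path. The blind forecast of 24.0 kcal/mol for the barrier in electronic energy above the minimum at the reactant end of the path at ωB97X-D/def2-TZVP//B3LYP-D3(BJ)/def2-SVP in the gas phase lies 7.2 kcal/mol over the calculated value. The step as a whole comes to a -56.5 kcal/mol reaction energy at ωB97X-D/def2-TZVP//B3LYP-D3(BJ)/def2-SVP in the gas phase, in electronic energy, between the minima at the two ends of the path.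

Next come the two breaking bonds. The bridge starts with a C1-C8 distance of 1.57 Å at the reactant end of the path and comes to a C1-C8 distance of 1.80 Å at the transition state. The forecast of 2.25 Å for C1-C8 is 0.45 Å longer than the calculated value. On the oxygen side, the optimised structures have a C2-O3 distance of 1.46 Å at the reactant end of the path and a C2-O3 distance of 1.86 Å at the transition state. The forecast of 2.02 Å for C2-O3 is 0.16 Å longer than the calculated value. The guess that C1-C8 would be the more stretched bond does not hold: C2-O3 has lengthened more at the transition state.

How far have the bonds come at the saddle point? Here the charges are IAO charges and the bond orders are of Wiberg's kind, in the IAO basis, at B3LYP-D3(BJ)/def2-SVP. The bond order of C2-O3 at the transition state, 0.49, is smaller than that of C1-C8, 0.59. The two drawn double bonds of the ring stand at a bond order of 1.71 for C5-C6 at the transition state and a bond order of 1.70 for C4-C10. At C1 the ring bonds show a bond order of 1.08 for C1-C5 and a bond order of 1.06 for C1-C4. At C2 the ring bonds show a bond order of 1.16 for C6-C2 and a bond order of 1.12 for C2-C10. The leaving unit has a bond order of 1.39 for O3-C8. C1-C8 has made 32% of its change in bond order, and C2-O3 has made 45% of its change in bond order. On average the two breaking bonds stand at 38% of their change in bond order. Along the path the bonds change in one stage. The blind forecast that the transition state would be early holds: this is an early transition state.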